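A lone hydrogen sits on each end of the nitrile imine and a propyl group on the inner carbon of the alkene: `[CH:4]#[N+:2][NH-:9].CCC[CH:8]=[CH2:7]>>CCC[C@H:8]1[CH:4]=[N:2][NH:9][CH2:7]1`. As drawn, from left to right, this step is a 1,3-dipolar cycloaddition of a nitrile imine to an alkene. The nitrile imine `[CH:4]#[N+:2][NH-:9]` is a chain of three heavy atoms. C4 is a carbon bearing one hydrogen, joined by a triple bond to N2. N2 bears no hydrogen and carries a formal positive charge. N9, bonded to N2, bears one hydrogen and carries a formal negative charge, and the molecule is neutral overall. The alkene `CCC[CH:8]=[CH2:7]` is a chain of five carbons with its double bond at one end. C7 is the methylene end of that double bond and bears two hydrogens. C8 is the other alkene carbon; it bears one hydrogen and the propyl group. Each end of the nitrile imine meets one alkene carbon: C4 is paired with C8, and N9 with C7. Two bonds form, C4-C8 and N9-C7. C4-C8 joins the carbon of the nitrile imine to the substituted alkene carbon, and N9-C7 joins the nitrogen that bears hydrogen to the methylene end. The triple bond C4-N2 drops to a double bond, and the double bond C8-C7 drops to a single bond. The product `CCC[C@H:8]1[CH:4]=[N:2][NH:9][CH2:7]1` holds a new five-membered ring, closed by those two new bonds. In it N2 and N9 carry no formal charge, N9 keeps its hydrogen, and C8 bears the propyl group and one hydrogen, with its configuration as drawn. Counted from the separated molecules; in this class two molecules meet at the saddle point; all at B3LYP-D3(BJ)/def2-SVP in the gas phase, the geometries and harmonic frequencies too. Vibrations keep half a quantum each even at absolute zero: the zero-point energy; its change on the way to the saddle point goes into the barrier. A correction of +1.4 kcal/mol leads from 5.9 kcal/mol in electronic energy to 7.3 kcal/mol with zero-point energy. Four in five of 176 counted reactions of the class show a correction from +0.8 kcal/mol to +1.6 kcal/mol, median +1.4 kcal/mol. A margin of 0.6 kcal/mol around the electronic barrier plus 1.4 kcal/mol took in at least four in five of these reactions: keep it for a further reaction. 5.9 kcal/mol plus 1.4 kcal/mol makes 7.3 kcal/mol; computed: 7.3 kcal/mol; the gap, 0.0 kcal/mol, lies inside the margin.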